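The bonds that have to be made and broken can be read from `CC[C@@:6]1(c2ccc(Cl)cc2)[CH2:8][C:9](=O)[O:5]1>>CC[C:6](c1ccc(Cl)cc1)=[O:5].O=[C:9]=[CH2:8]`. C8-C6 breaks and O5-C9 breaks. None has to be made between atoms that start apart. C8-C9 rises to a double bond, and C6-O5 rises to a double bond.

What holds these four atoms in the reactant? The reactant `CC[C@@:6]1(c2ccc(Cl)cc2)[CH2:8][C:9](=O)[O:5]1` is a four-membered ring of C6, C8, C9 and O5. O5 is bonded to C6 and to C9, and C8 is bonded to C6 and to C9. C9 carries a carbonyl oxygen outside the ring, so the ring is a lactone, with O5 as its ester oxygen. C8 is a methylene group. C6 carries the ethyl group and the para-chlorophenyl group, and with C8 and O5 these give it four different substituents, so C6 is a stereocentre.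

Where does each atom end up? C8-C6 and O5-C9 share no atom, so cutting both divides the ring into two pairs. C6 and O5 leave as the ketone `CC[C:6](=[O:5])c1ccc(Cl)cc1`, in which C6 keeps the ethyl group and the para-chlorophenyl group and O5 is its carbonyl oxygen. C8 and C9 leave as ketene `[CH2:8]=[C:9]=O`, in which C9 keeps the oxygen it had outside the ring and C8 keeps its two hydrogens. The ketone's C6 has three neighbours, so the stereocentre is gone.

What stays untouched? The ethyl group, the benzene ring with its chlorine and the carbonyl group at C9 appear in the products as they stand in the reactant. The bookkeeping closes: two single bonds are lost, and two bonds that were single are double in the products. Every species is neutral as drawn.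

How high is the saddle point between the reactant and the two products?

Each number in a solvent rests on single points at the gas-phase geometries, in electronic energy at B3LYP-D3(BJ)/def2-SVP, and is set against the gas phase; the barrier is counted from the minimum at the reactant end of the path; up to 0.5 kcal/mol counts as about the same. The calculation finds a barrier of 47.8 kcal/mol in the gas phase. In the conductor-like model acetonitrile lowers the barrier by 0.2 kcal/mol and toluene lowers it by 0.1 kcal/mol: both count as about the same as in the gas phase. In SMD acetonitrile raises the barrier by 0.3 kcal/mol and toluene raises it by 0.4 kcal/mol: both count as about the same as in the gas phase. For each solvent the two continuum models, the conductor-like one and SMD, give barriers within 0.5 kcal/mol of each other.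

The charges are IAO charges. The labelled atoms are C6, the ring carbon bearing the ethyl and para-chlorophenyl groups, C8, the ring methylene, C9, the lactone carbonyl carbon, and O5, the ring oxygen; at them C8-C6 and O5-C9 break, and C8-C9 and C6-O5 each rise to a double bond. Signs aside, the labelled atoms bear 0.16 e more charge at the transition state than at the reactant end of the path. In every 100 steps computed alike whose labelled atoms bear over 0.10 e more charge, signs aside, at the transition state, acetonitrile in the conductor-like model lowers the barrier in 62, raises it in 17 and leaves it about the same in 21: this step belongs to the 21 with about the same barrier; in SMD acetonitrile leaves this step's barrier about the same.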